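Faced with `[N-:6]=[N+:2]=[O:3].CC(=O)[C:8](C)=[CH2:9]>>CC(=O)[C@@:8]1(C)[O:3][N:2]=[N:6][CH2:9]1`, the forecaster judged the nitrogen-nitrogen-oxygen unit to be a feeble dipole. As drawn, from left to right, this step is a 1,3-dipolar cycloaddition of nitrous oxide to an alkene. Partner A is `[N-:6]=[N+:2]=[O:3]`, which bears N2, O3 and N6, and partner B is `[CH2:9]=[C:8](C)C(C)=O`, which bears C8 and C9. Two bonds form, O3-C8 and N6-C9, and they close a five-membered ring of C8, O3, N2, N6 and C9.

What has to be known before any number? The forecaster reasoned, probably mistakenly, that the terminal nitrogen should carry the nucleophilic character, which in nitrous oxide lies more on the oxygen. It thought the oxygen end would be a poor partner for bond formation. The forecaster argued that the acetyl group on C8 should pull density away from C9. On the forecaster's view of the dipole, N6 should therefore attack C9 in the manner of a conjugate addition. The forecaster expected N6-C9 to be well advanced at the saddle point. It expected O3-C8 to lag and to stay long there. It reasoned that the weak oxygen end and the methyl and acetyl groups on C8 should both keep that bond long. The forecaster reasoned that the reluctance of the dipole should govern the barrier. It argued that the acetyl group should trim that barrier only in part, and it thought that the cost of bringing two molecules together should come on top. The forecaster concluded that one advanced terminus and one lagging terminus should put the saddle point in the middle of the path overall.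

How far apart are the reacting atoms, then? Start at the methylene end of the alkene. The optimised saddle point has N6-C9 at 1.92 Å at the transition state, on the way to N6-C9 at 1.47 Å at the product end of the path. The blind forecast of 2.05 Å for N6-C9 at the transition state is 0.13 Å longer than the calculated value and counts as a hit.

The same question goes to the other end of the dipole. The computed structure there has O3-C8 at 2.17 Å, on the way to O3-C8 at 1.44 Å at the product end of the path. The blind forecast of 2.45 Å for O3-C8 at the transition state is 0.28 Å longer than the calculated value.

Distances alone leave something open: how much bond exists at them? The bond orders are of Wiberg's kind, in the IAO basis and the charges are IAO charges, at B3LYP-D3(BJ)/def2-SVP. The two new links carry an N6-C9 bond order of 0.49 at the transition state and an O3-C8 bond order of 0.27. Set against the whole path, N6-C9 has made 49% of its change in bond order, and O3-C8 has made 29% of its change in bond order. The two forming bonds have made 39% of their change in bond order on average. The blind forecast that the transition state would be central does not hold: the saddle point is early.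

Now for energies, whose terms need fixing: what follows is free energy (harmonic, 1 M) at ωB97X-D/def2-TZVP on geometries from B3LYP-D3(BJ)/def2-SVP in the gas phase, with each barrier counted from the separated molecules, wherever nothing else is named. What does reaching this geometry cost each partner? The electronic distortion energy of partner B at B3LYP-D3(BJ)/def2-SVP in the gas phase, 10.0 kcal/mol, is smaller than that of partner A, 33.8 kcal/mol. Once distorted, the two meet with an electronic interaction energy of -21.0 kcal/mol between the two distorted partners at the transition state at B3LYP-D3(BJ)/def2-SVP in the gas phase. Which orbital pair lies closest in energy? The gap from the HOMO of partner B to the LUMO of partner A at B3LYP-D3(BJ)/def2-SVP, 6.3 eV, is smaller than the gap from the HOMO of partner A to the LUMO of partner B at B3LYP-D3(BJ)/def2-SVP, 7.9 eV. And where does the step end? Between its two sides stands a 5.2 kcal/mol reaction energy in free energy (harmonic, 1 M) between the separate, relaxed molecules of the two sides at ωB97X-D/def2-TZVP//B3LYP-D3(BJ)/def2-SVP in the gas phase.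

How high, finally, is the climb itself? On the geometries optimised at B3LYP-D3(BJ)/def2-SVP, the saddle point's and those of the minima on both sides, the barrier in free energy (harmonic, 1 M) above the separated molecules in the gas phase comes to 32.8 kcal/mol at B3LYP-D3(BJ)/def2-SVP, 36.1 kcal/mol at B3LYP/6-31G(d), 36.1 kcal/mol at M06-2X/6-31G(d), 38.8 kcal/mol at ωB97M-V/def2-TZVP and 41.3 kcal/mol at ωB97X-D/def2-TZVP. The blind forecast of 37.0 kcal/mol for the barrier in free energy (harmonic, 1 M) above the separated molecules at ωB97X-D/def2-TZVP//B3LYP-D3(BJ)/def2-SVP in the gas phase lies 4.3 kcal/mol under the calculated value.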